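Notes to self on the rearrangement of `C[C:7]1(C)C[CH:9]1[C:3](C)([OH:4])[CH2:5]N` into `CC(=O)[C@H](CN)CC(C)C`. What the forecaster could see: the two drawn structures, the list of bonds that change, the level and the medium. What it could not see: any length, any energy, any bond order from the calculation.

Reading the structures myself. The reactant is a tertiary alcohol whose carbinol carbon C3 carries a methyl group, the aminomethyl carbon C5 and the ring carbon C9 of a three-membered ring. C7 is the ring carbon with the two methyl groups. In the product the ring is gone. The bond C7-C9 breaks. The hydroxyl hydrogen leaves oxygen, meaning O4-H4 breaks, and C7-H4 forms. The aminomethyl carbon changes its place: C3-C5 breaks and C9-C5 forms. What remains on C3 is a ketone. The labelled version, for keeping the atoms straight, is `C[C:3]([OH:4])([CH2:5]N)[CH:9]1C[C:7]1(C)C>>C[C:3](=[O:4])[C@@H:9](C[CH:7](C)C)[CH2:5]N`.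

Now the forecast. The forecaster pictured all of these changes happening in a single transition state with no intermediate. It reasoned that opening the small ring and making a carbonyl group should push the reaction strongly toward product. The forecaster thought that a cyclic array moving a hydrogen from oxygen to carbon across the ring while a carbon group also migrates would be geometrically awkward. It reasoned that strong bonds would have to give way before the compensating ones had formed, so it expected a very high barrier despite the driving force. For the hydrogen in flight, the forecaster expected the bond to oxygen to be stretched but not yet cleaved, and it expected the new bond to carbon to be the longer of the two contacts. The forecaster judged that many simultaneous changes and a high barrier on a product-favouring reaction should together give a central transition state.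

On to the calculation, geometry to begin with. The reacting atoms form a ring of six atoms at the saddle point. For the hydrogen's new partner the optimised structure has C7-H4 at 1.27 Å at the transition state. The forecast of 1.45 Å for C7-H4 came out 0.18 Å too long. On the oxygen side, the starting point is O4-H4 at 0.96 Å at the reactant end of the path, and the saddle point shows O4-H4 at 1.43 Å at the transition state. For that distance, the forecast of 1.20 Å for O4-H4 came out 0.23 Å too short.

The carbon skeleton next. The ring bond and the migration bonds appear as C7-C9 at 2.03 Å, C3-C5 at 1.64 Å and C9-C5 at 2.48 Å. A convention before going on: by bond order is meant the Wiberg bond order in the IAO basis, by charge the IAO charge, at B3LYP-D3(BJ)/def2-SVP. For the ring bond, C7-C9 has covered 64% of the way to its product bond order at the transition state. For the migrating group, C3-C5 has covered 16% of the way to its product bond order, and C9-C5 has covered 8% of the way to its product bond order. As for the sequence, along the path C7-C9 changes before C3-C5, and along the path C3-C5 changes before C9-C5. The path runs in one stage. Over the whole set, the several forming and breaking bonds have made 43% of their change in bond order on average at the transition state. Concerning the position of the saddle point: the blind forecast that the transition state would be central holds: the transition state is central.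

Energies to finish. Convention: barriers are counted from the minimum at the reactant end of the path; unless something else is named they are given in electronic energy, in the gas phase, at ωB97M-V/def2-TZVP//B3LYP-D3(BJ)/def2-SVP. Between the two ends the calculation finds a reaction energy in electronic energy between the minima at the two ends of the path at ωB97M-V/def2-TZVP//B3LYP-D3(BJ)/def2-SVP in the gas phase that comes to -18.7 kcal/mol. The climb comes out as a barrier in electronic energy above the minimum at the reactant end of the path at ωB97M-V/def2-TZVP//B3LYP-D3(BJ)/def2-SVP in the gas phase that comes to 78.2 kcal/mol. The blind forecast of 55.0 kcal/mol for the barrier in electronic energy above the minimum at the reactant end of the path at ωB97M-V/def2-TZVP//B3LYP-D3(BJ)/def2-SVP in the gas phase came out 23.2 kcal/mol too low.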